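How large is the barrier of this step, and what allowance belongs on a next one of its kind?

Take the groups as drawn in `C[C:3](C)=[N+:6](c1ccc(Br)cc1)[BH3-:4]>>C[CH:3](C)[N:6](c1ccc(Br)cc1)[BH2:4]`. C3 bears two methyl groups and a double bond to N6, and it carries no hydrogen. N6 bears a phenyl ring with bromine para to it, and it also holds B4, which gives it a formal positive charge. B4 bears H4 and two further hydrogens and has a formal negative charge.

As drawn, from left to right, this step is a hydride shift from boron to carbon in the Lewis adduct of a borane and an imine. The step starts from the Lewis adduct of the borane and the imine, and the B-N bond stays; the saddle point and the path are computed here for that adduct alone, in the gas phase.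

Now follow H4 through the reactant `[BH3-:4][N+:6](=[C:3](C)C)c1ccc(Br)cc1`. B4-H4 breaks, and H4-C3 forms. C3-N6 drops to a single bond. In the product `[BH2:4][N:6](c1ccc(Br)cc1)[CH:3](C)C`, C3 bears the former H4 as a new substituent, B4 bears two hydrogens, and the formal charges on N6 and B4 are gone.

Barriers from the reactant at its lowest located minimum, in electronic energy, in the gas phase, on geometries optimised at B3LYP-D3(BJ)/def2-SVP. At B3LYP/def2-SVP this step's barrier is 25.5 kcal/mol, at B3LYP-D3(BJ)/def2-SVP 25.3 kcal/mol: a move by -0.2 kcal/mol. The median move among 108 steps of its class computed alike is 0.0 kcal/mol; eight of ten are found in the span from -0.5 kcal/mol to +0.6 kcal/mol: this step lies inside that span. The class's median move is small, 0.0 kcal/mol, so it is the allowance that counts; for a next step computed alike expect the barrier at B3LYP-D3(BJ)/def2-SVP within 0.6 kcal/mol of its barrier at B3LYP/def2-SVP plus the class's median: in the class itself that held for eight of ten or more of the steps. If nothing is added, this step's barrier at B3LYP/def2-SVP is 0.2 kcal/mol off the one at B3LYP-D3(BJ)/def2-SVP; with the median added the sum reads 25.5 kcal/mol and misses by 0.2 kcal/mol: within the allowance. The 108 steps counted include this step.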